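`C[C@:8]1(c2c(F)c(F)c(F)c(F)c2F)[CH2:9][C:7](=O)[O:6]1`

On C8 of the reactant stand a methyl group and a pentafluorophenyl group, so this carbon carries no hydrogen. The pentafluorophenyl group is joined to C8 through the one carbon of its benzene ring that bears no fluorine, and each of the other five ring carbons bears a fluorine. The two remaining bonds of C8 go to the ring oxygen O6 and to the methylene carbon C9. C9 bears two hydrogens and links C8 to the carbonyl carbon C7, and C7 also holds O6 and the carbonyl oxygen outside the ring. The reactant, with its reacting atoms labelled, is `C[C@:8]1(c2c(F)c(F)c(F)c(F)c2F)[CH2:9][C:7](=O)[O:6]1`. Its skeleton is a four-membered ring of three carbons and one oxygen, and it has one stereocentre as drawn.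

The step as drawn is `C[C@:8]1(c2c(F)c(F)c(F)c(F)c2F)[CH2:9][C:7](=O)[O:6]1>>C[C:8](c1c(F)c(F)c(F)c(F)c1F)=[CH2:9].O=[C:7]=[O:6]`. In this step C9-C7 breaks and C8-O6 breaks, so the ring comes apart into two molecules. C9-C8 rises to a double bond, and O6-C7 rises to a double bond. No bond to hydrogen changes, and no group moves from one atom to another.

One product is the alkene `[CH2:9]=[C:8](C)c1c(F)c(F)c(F)c(F)c1F`. Its doubly bonded carbon C8 still bears the methyl group and the pentafluorophenyl group, and C9 is its methylene end with the same two hydrogens. C8 is therefore a stereocentre in the reactant and is none in the alkene. The other product is carbon dioxide, `O=[C:7]=[O:6]`, and it is made up of C7, O6 and the former carbonyl oxygen. All five fluorines remain on the benzene ring of the alkene.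

A card of this reaction's class is counted over 30 reactions that we have computed ourselves, each with a path that joins its two ends; each is, as drawn, a loss of carbon dioxide from a beta-lactone ([2+2] cycloreversion to an alkene); all of them start from a 4,4-disubstituted beta-lactone, and vary in the group on the ring carbon of the beta-lactone that bears the ring oxygen and a methyl group. Energies are electronic energies at ωB97M-V/def2-TZVP//B3LYP-D3(BJ)/def2-SVP in the gas phase; a barrier counts from the minimum at the reactant end of the path. The card's median barrier is 38.9 kcal/mol, and eight of ten of its barriers lie between 36.6 kcal/mol and 41.0 kcal/mol. The card's test on itself: each member is left out in turn and given the median of the others; the mean absolute error is 1.5 kcal/mol, and 70% of the estimates lie within two kcal/mol. For this reaction the estimate, the median of the other members, is 38.9 kcal/mol. The barrier from the calculation itself is 40.5 kcal/mol. That lies inside the span of the card's middle eight tenths. The estimate is 1.6 kcal/mol too low; this miss is about as large as the card's mean error, 1.5 kcal/mol. At the saddle point, for C9-C7 eight of ten of the card's reactions have 1.69 Å to 1.76 Å, the card estimates 1.73 Å, and the calculation gives 1.73 Å; for C8-O6 eight of ten of the card's reactions have 2.18 Å to 2.29 Å, the card estimates 2.23 Å, and the calculation gives 2.22 Å. By how far its bonds have changed, this is a central transition state.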